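Let us stand at the board and read the drawing. `O=[N+:8]([O-])[C:6]1([C:2](=[O:9])[O-:3])CC(C(F)F)(C(F)F)C1>>[O:9]=[C:2]=[O:3].[O-][N+:8]([O-])=[C:6]1CC(C(F)F)(C(F)F)C1` On the left, C6 is a ring carbon with four neighbours: N8 of the nitro group, C2 of the carboxylate group, and two ring methylene carbons. It carries no hydrogen. C2 holds two oxygens, O3 and O9; O3 is drawn with the negative charge, and O9 is drawn double to C2. N8 is drawn with a positive charge and has two oxygens of its own, one double and one negative. The ring has four members, all carbon. The ring carbon opposite C6 bears two difluoromethyl groups.

The step drawn here, read from left to right, is a loss of carbon dioxide from a nitroacetate anion.

Now the right-hand side. C2 has parted from C6 and stands alone with O3 and O9 as carbon dioxide, a neutral molecule. The ring stays whole, with its two difluoromethyl groups in place. So the net negative charge of the left side is carried on the right by the ring fragment, where N8 keeps its positive charge and both of its oxygens are drawn negative. Reading the bonds off the two sides, C2-C6 breaks, O3-C2 rises to a double bond, C6-N8 rises to a double bond and the double bond from N8 to oxygen drops to a single bond. O9-C2 is drawn double on both sides.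

We fix two conventions here, ahead of any number. Unless the sentence names something else, read every energy as electronic energy at B3LYP-D3(BJ)/ma-def2-SVP (with p functions on hydrogen) in a conductor-like polarizable continuum model of water and every barrier as measured from the minimum at the reactant end of the path; the geometries were optimised in that medium too. By bond order is meant the Wiberg bond order in the IAO basis. The path has a single stage.

We walk along the path from the reactant end, and the bond to watch is C2-C6, the one that joins the carboxylate carbon to the ring. The point at 6% of the stretch of the path in which the bonds change has an electronic energy at B3LYP-D3(BJ)/ma-def2-SVP (with p functions on hydrogen) in a conductor-like polarizable continuum model of water of 2.7 kcal/mol above the minimum at the reactant end of the path, with 1.72 Å for C2-C6 (bond order 0.75).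

How far along the stretch has C2-C6 made half of its change? C2-C6 has made half of its change by 44% of the stretch of the path in which the bonds change.

And where does the transition state lie? The transition state comes at 66% of that stretch.

How high does that transition state stand? The calculation gives a barrier of 13.6 kcal/mol at B3LYP-D3(BJ)/ma-def2-SVP (with p functions on hydrogen) in a conductor-like polarizable continuum model of water, in electronic energy, above the minimum at the reactant end of the path. Beside it stands a barrier of 17.0 kcal/mol at ωB97M-V/def2-TZVP//B3LYP-D3(BJ)/ma-def2-SVP (with p functions on hydrogen) in a conductor-like polarizable continuum model of water, in electronic energy, above the minimum at the reactant end of the path.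

How far has C2-C6 come on its way at the transition state, judged by its bond order? Early or late is judged here by the bond order: the breaking bond has come 76% of its way at the transition state (early under 40%, late over 60%), which makes it late; the place on the way, in per cent of the stretch, is a second measure.

The atoms to look at now are C2 and C6 again, with C2 joined to O3 and O9 and C6 joined to N8. The point at 98% of the stretch of the path in which the bonds change has an electronic energy at B3LYP-D3(BJ)/ma-def2-SVP (with p functions on hydrogen) in a conductor-like polarizable continuum model of water of 11.7 kcal/mol above the minimum at the reactant end of the path, with 2.61 Å for C2-C6 (bond order 0.05).

The point at 98% of that stretch is not the path's end: its energy stands 2.2 kcal/mol above the minimum at the product end of the path. The step has a reaction energy of 9.5 kcal/mol at B3LYP-D3(BJ)/ma-def2-SVP (with p functions on hydrogen) in a conductor-like polarizable continuum model of water, in electronic energy, between the minima at the two ends of the path.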